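Read off the structures in `C/[N+:4]([CH2-:2])=[CH:9]/[C:6](C)=[O:1].Cl[C:3]#[CH:7]>>C[N:4]1[CH2:2][C:3](Cl)=[CH:7][C@H:9]1[C:6](C)=[O:1]`, C9 bears an acetyl group and a double bond to N4. N4 also bears a methyl group and the methylene end C2, with a formal positive charge on N4 and a formal negative charge on C2. On the other partner, C3 bears chlorine and C7 bears hydrogen, with a triple bond between them. C9-C7 and C2-C3 are the two bonds that form. The triple bond between C7 and C3 becomes a double bond in the product, and the double bond between N4 and C9 becomes a single bond. The product is a five-membered ring that contains one nitrogen. The step drawn here, read from left to right, is a 1,3-dipolar cycloaddition of an azomethine ylide to an alkyne.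

From the structures one would expect a low intrinsic barrier, because an azomethine ylide should be among the most reactive dipoles and an alkyne should be a compact partner. The forecaster reasoned that carbonyl stabilisation of the ylide and mild activation by chlorine would fix the final value. For the reaction energy, the forecaster reasoned that two new carbon-carbon bonds would replace a weak ylide pi interaction and one alkyne pi bond. The product was expected to gain an alkene and relief of the charge separation, so the step should run strongly downhill. The lost acetyl conjugation was expected to cost some of that energy.

What follows is electronic energy at ωB97M-V/def2-TZVP on geometries from B3LYP-D3(BJ)/def2-SVP in the gas phase, with each barrier counted from the separated molecules, wherever nothing else is named. The calculation finds a barrier of 6.0 kcal/mol above the separated molecules, in electronic energy at ωB97M-V/def2-TZVP//B3LYP-D3(BJ)/def2-SVP in the gas phase. The blind forecast of 10.0 kcal/mol for the barrier in electronic energy above the separated molecules at ωB97M-V/def2-TZVP//B3LYP-D3(BJ)/def2-SVP in the gas phase lies 4.0 kcal/mol over the calculated value.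

Zero-point energy is the first term to enter, and the saddle point then stands at a barrier of 6.6 kcal/mol above the separated molecules, in electronic energy with zero-point energy at ωB97M-V/def2-TZVP//B3LYP-D3(BJ)/def2-SVP in the gas phase. At B3LYP-D3(BJ)/def2-SVP in the gas phase, electronic energy with zero-point energy in place of electronic energy moves the barrier, counted from the separated molecules, by 0.6 kcal/mol: the two values count as about the same. The enthalpy of activation is the heat content of the saddle point minus that of the separated molecules, with zero-point and thermal energy included. For this quantity the saddle point stands at a barrier of 6.2 kcal/mol above the separated molecules, in enthalpy at ωB97M-V/def2-TZVP//B3LYP-D3(BJ)/def2-SVP in the gas phase. At B3LYP-D3(BJ)/def2-SVP in the gas phase, enthalpy in place of electronic energy moves the barrier, counted from the separated molecules, by 0.2 kcal/mol: the two values count as about the same. Free energy comes next, with a barrier of 17.0 kcal/mol above the separated molecules, in free energy (harmonic, 1 atm) at ωB97M-V/def2-TZVP//B3LYP-D3(BJ)/def2-SVP in the gas phase. At B3LYP-D3(BJ)/def2-SVP in the gas phase, free energy (harmonic, 1 atm) in place of electronic energy raises the barrier, counted from the separated molecules, by 11.0 kcal/mol. The treatment of the low modes brings a barrier of 17.7 kcal/mol above the separated molecules, in free energy (low modes after Grimme, 1 atm) at ωB97M-V/def2-TZVP//B3LYP-D3(BJ)/def2-SVP in the gas phase. The other standard state, with those low modes, brings a barrier of 15.8 kcal/mol above the separated molecules, in free energy (low modes after Grimme, 1 M) at ωB97M-V/def2-TZVP//B3LYP-D3(BJ)/def2-SVP in the gas phase. The harmonic treatment in that standard state brings a barrier of 15.1 kcal/mol above the separated molecules, in free energy (harmonic, 1 M) at ωB97M-V/def2-TZVP//B3LYP-D3(BJ)/def2-SVP in the gas phase.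

The level of theory is the last thing varied here. Keeping the structures of the saddle point and of the minima on both sides as B3LYP-D3(BJ)/def2-SVP gave them, the barrier in electronic energy above the separated molecules in the gas phase is 2.8 kcal/mol at B3LYP-D3(BJ)/def2-SVP, 3.4 kcal/mol at M06-2X/6-31G(d), 4.1 kcal/mol at PBE0-D3(BJ)/def2-TZVP, 7.8 kcal/mol at ωB97X-D/def2-TZVP and 6.0 kcal/mol at ωB97M-V/def2-TZVP. Level by level, set against B3LYP-D3(BJ)/def2-SVP, M06-2X/6-31G(d)//B3LYP-D3(BJ)/def2-SVP moves the barrier, counted from the separated molecules, by 0.6 kcal/mol: the two values count as about the same; both barriers are in electronic energy in the gas phase. Next, set against B3LYP-D3(BJ)/def2-SVP, PBE0-D3(BJ)/def2-TZVP//B3LYP-D3(BJ)/def2-SVP raises the barrier, counted from the separated molecules, by 1.3 kcal/mol; both barriers are in electronic energy in the gas phase. Finally, set against B3LYP-D3(BJ)/def2-SVP, ωB97X-D/def2-TZVP//B3LYP-D3(BJ)/def2-SVP raises the barrier, counted from the separated molecules, by 5.0 kcal/mol; both barriers are in electronic energy in the gas phase.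

The step has a reaction energy that comes to -78.7 kcal/mol between the separate, relaxed molecules of the two sides, in electronic energy at ωB97M-V/def2-TZVP//B3LYP-D3(BJ)/def2-SVP in the gas phase. The blind forecast of -58.0 kcal/mol for the reaction energy in electronic energy between the separate, relaxed molecules of the two sides at ωB97M-V/def2-TZVP//B3LYP-D3(BJ)/def2-SVP in the gas phase lies 20.7 kcal/mol over the calculated value. The path shows a reaction energy that comes to -70.5 kcal/mol between the minima at the two ends of the path, in electronic energy at ωB97M-V/def2-TZVP//B3LYP-D3(BJ)/def2-SVP in the gas phase. The path also has a reaction energy that comes to -65.8 kcal/mol between the minima at the two ends of the path, in electronic energy at B3LYP-D3(BJ)/def2-SVP in the gas phase.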